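First thought on seeing `C/[CH:1]=[N:9]\[CH:7]=[CH:4]/N>>C[CH:1]1[N:9]=[CH:7][CH:4]1N`: an open chain closing up into a four-membered ring. The chain carries a methyl group on C1 and an amino group on C4. C1 is double-bonded to N9, N9 is single-bonded to C7, and C7 is double-bonded to C4. In the product C1 and C4 are joined, so the ring holds C1, N9, C7 and C4. C4-C1 forms as the new bond. C7-N9 rises to a double bond. C7-C4 drops to a single bond, and C1-N9 drops to a single bond as well. The methyl and amino groups stay where they were.

The forecaster thought of this as a thermal electrocyclic ring closure. It reasoned that the amino group on C4 would push electrons into the end of the chain and ease the closure. The forecaster reasoned that the same group would also steady the open chain, mistakenly picturing it donating toward the imine nitrogen when resonance puts the donated charge on C7 and C1, and it thought the two effects would largely offset each other. The methyl group on C1 was thought to matter even less. The forecaster judged a four-membered ring with a carbon-nitrogen double bond inside it to be costly. The forecaster concluded that the closure should be clearly uphill. The forecaster reasoned that closures into a four-membered ring of this type would set the level of the barrier. The forecaster reasoned that a product lying well above the reactant should pull the transition state toward itself. It pictured the ring as mostly assembled at that point. The forecaster judged the forming C4-C1 bond to be partway between a nonbonded contact and a full single bond. The forecaster concluded that the transition state would be late.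

That leaves three things for the calculation to settle: the height of the climb, the length of the new bond and the look of the saddle point.

Turning to energies, barriers are counted from the minimum at the reactant end of the path; unless something else is named they are given in electronic energy, in the gas phase, at ωB97M-V/def2-TZVP//B3LYP-D3(BJ)/def2-SVP. The calculation gives a barrier in electronic energy above the minimum at the reactant end of the path at ωB97M-V/def2-TZVP//B3LYP-D3(BJ)/def2-SVP in the gas phase that comes to 55.7 kcal/mol. The blind forecast of 38.0 kcal/mol for the barrier in electronic energy above the minimum at the reactant end of the path at ωB97M-V/def2-TZVP//B3LYP-D3(BJ)/def2-SVP in the gas phase came out 17.7 kcal/mol too low. The same path ends on a reaction energy of 6.3 kcal/mol in electronic energy between the minima at the two ends of the path at ωB97M-V/def2-TZVP//B3LYP-D3(BJ)/def2-SVP in the gas phase.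

Now the saddle point itself, which has a single imaginary frequency of 653i cm-1. Along the path the bonds change in one stage. The new bond comes next. The finished ring has C4-C1 at 1.58 Å at the product end of the path, and the optimised saddle point has C4-C1 at 2.25 Å at the transition state. The forecast of 2.12 Å for C4-C1 came out 0.13 Å too short, which counts as a hit.

For the electrons in all this, by bond order is meant the Wiberg bond order in the IAO basis, by charge the IAO charge, at B3LYP-D3(BJ)/def2-SVP. In the open chain the two carbons that meet hold a charge of -0.06 e on C4 at the reactant end of the path and a charge of 0.02 e on C1. At the saddle point they hold a charge of -0.08 e on C4 at the transition state and a charge of -0.02 e on C1. The same structure shows a bond order of 0.49 for C4-C1 and a bond order of 1.61 for C7-N9. The two double bonds of the drawn chain carry a bond order of 1.25 for C7-C4 and a bond order of 1.32 for C1-N9. C4-C1 has covered 49% of the way to its product bond order. As to the look of the saddle point, the blind forecast that the transition state would be late does not hold: the saddle point is central.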